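In `C[C:3](C)=[C:7](N)[CH3:2].C[C:4](C)=[CH2:5]>>C[C:4](C)([CH3:5])[C:3](C)(C)[C:7](N)=[CH2:2]` the bonds to make are C5-H2 and C3-C4, and the bond to break is C2-H2. The class of this step gathers steps that start from two molecules, drawn from a public data set and recomputed alike, in each of which, as here, a carbon-carbon bond forms, a carbon-hydrogen bond forms, a carbon-hydrogen bond breaks, a carbon-carbon single bond becomes a double bond and two carbon-carbon double bonds become single bonds. The sorting looks at the changing bonds and at which of them share an atom, at nothing beyond in the molecules; the members hold up to 10 non-hydrogen atoms.

What are the two molecules? The first, `C[C:3](C)=[C:7]([CH3:2])N`, is an alkene whose doubly bonded carbons are C3 and C7. C3 carries two methyl groups. C7 carries an amino group and the methyl carbon C2, and H2 is one of the three hydrogens on C2. The nitrogen of the amino group is the only atom in the step that is neither carbon nor hydrogen. The second molecule, `[CH2:5]=[C:4](C)C`, is also an alkene: C4 carries two methyl groups and is doubly bonded to the methylene end C5. Neither molecule carries a formal charge.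

Where does the hydrogen go? H2 passes from C2 to C5, the methylene end of the second molecule.

Which carbons join the two molecules? The new carbon-carbon bond links C3 to C4, the two carbons that carry the methyl pairs.

What happens to the double bonds? C7-C2 rises to a double bond. C3-C7 drops to a single bond, and C4-C5 drops to a single bond as well.

What shape do the reacting atoms take at the saddle point? There, H2, C2, C7, C3, C4 and C5 form a ring of six atoms.

What is new in the product, `[CH2:2]=[C:7](N)[C:3](C)(C)[C:4](C)(C)[CH3:5]`? C3 and C4 are now adjacent carbons with four carbon neighbours each, C5 has become a methyl carbon, and C2 has become a methylene end.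

Gas phase, electronic energies, barriers from the separated molecules; the geometries come from B3LYP-D3(BJ)/def2-SVP.

This step's barrier is 38.9 kcal/mol at M06-2X/def2-TZVP and 40.2 kcal/mol at ωB97M-V/def2-TZVP: it moves by +1.3 kcal/mol. That move has a median of +1.1 kcal/mol in its class (41 steps computed alike) and runs from +0.5 kcal/mol to +1.5 kcal/mol in eight of ten: this step lies inside that span. For a next step computed alike expect the barrier at ωB97M-V/def2-TZVP within 0.6 kcal/mol of its barrier at M06-2X/def2-TZVP plus the class's median: it held in eight of ten or more of these steps. With nothing added this step's barriers at M06-2X/def2-TZVP and at ωB97M-V/def2-TZVP lie 1.3 kcal/mol apart; with the median added the sum reads 40.0 kcal/mol and misses by 0.2 kcal/mol: within the allowance. This step belongs to the 41 steps counted.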